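Notes to self on this one, reading the drawing before anything else: `Cl[C:5]1=[CH:3]CC[CH:8]=[CH:6]1.COC(=O)[C:1]#[C:2]C>>COC(=O)[C:1]1=[C:2](C)[C@H:3]2CC[C@@H:8]1[CH:6]=[C:5]2Cl`. In `Cl[C:5]1=[CH:3]CC[CH:8]=[CH:6]1` the chlorine sits on C5. C5 is bonded to C3, so the reacting end C3 has the chlorine-bearing carbon as a neighbour, while the other reacting end, C8, has C6, which carries just hydrogen. In `COC(=O)[C:1]#[C:2]C` the ester group stands on C1 and a methyl group on C2. Comparing the two sides of the drawing, C3-C2 and C8-C1 are the new bonds. C3-C5 and C6-C8 drop to single bonds, C5-C6 rises to a double bond, and C2-C1, triple in the alkyne, is drawn double in `COC(=O)C1=C(C)[C@H]2CC[C@@H]1C=C2Cl`. At the transition state the reacting atoms form a ring of six atoms.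

The step drawn here, read from left to right, is a Diels-Alder reaction with an alkyne as the dienophile.

Turning an acyl group about its bond to the alkyne carbon can give more than one saddle point, and only one of them is given here, so its barrier is not shown to be the lowest; in a check of twelve reactions of ester and ketone alkynes (b3lyp-d3bj with def2-svp, three starts each, one group turned) two or three were found, the next about as high as the lowest on ten.

What would one expect from the structures alone? The forecaster reasoned that the ring would hold the two diene ends ready for bonding. The penalty on the diene side should then be small. The ester group on C1 was expected to help the alkyne accept electrons from the diene. The methyl group on C2 was expected to offset part of that help. The forecaster thought that the chlorine on C5 would perturb the diene modestly. The forecaster argued that an alkyne should be more sluggish than the matching alkene. From these points the forecaster inferred a figure for the barrier. For the overall energy, the forecaster reasoned that trading two pi bonds for two sigma bonds would make the reaction strongly favourable. The bicyclic skeleton of the product was expected to cost little. The forecaster assumed that bare electronic energies in the gas phase would exaggerate the effect further.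

Now the calculation. Here the level is ωB97M-V/def2-TZVP//B3LYP-D3(BJ)/def2-SVP in the gas phase, energies are told in electronic energy and a barrier is measured from the separated molecules, save where something else is named. The saddle point of this step has a barrier that comes to 19.9 kcal/mol above the separated molecules, in electronic energy at ωB97M-V/def2-TZVP//B3LYP-D3(BJ)/def2-SVP in the gas phase. The blind forecast of 23.0 kcal/mol for the barrier in electronic energy above the separated molecules at ωB97M-V/def2-TZVP//B3LYP-D3(BJ)/def2-SVP in the gas phase lies 3.1 kcal/mol over the calculated value.

That is one saddle point with one way of counting, so next I go through the kinds of energy. The zero-point correction gives a barrier that comes to 21.3 kcal/mol above the separated molecules, in electronic energy with zero-point energy at ωB97M-V/def2-TZVP//B3LYP-D3(BJ)/def2-SVP in the gas phase. Moving on, the thermal correction gives a barrier that comes to 20.8 kcal/mol above the separated molecules, in enthalpy at ωB97M-V/def2-TZVP//B3LYP-D3(BJ)/def2-SVP in the gas phase.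

The free energy of activation is the difference in free energy between the saddle point and the starting molecules, the quantity that enters the rate constant of a step.

The plain harmonic treatment gives a barrier that comes to 34.9 kcal/mol above the separated molecules, in free energy (harmonic, 1 atm) at ωB97M-V/def2-TZVP//B3LYP-D3(BJ)/def2-SVP in the gas phase. Changing the standard state gives a barrier that comes to 33.0 kcal/mol above the separated molecules, in free energy (harmonic, 1 M) at ωB97M-V/def2-TZVP//B3LYP-D3(BJ)/def2-SVP in the gas phase. Treating the low modes separately gives a barrier that comes to 35.5 kcal/mol above the separated molecules, in free energy (low modes after Grimme, 1 atm) at ωB97M-V/def2-TZVP//B3LYP-D3(BJ)/def2-SVP in the gas phase. With the standard state changed once again, the calculation has a barrier that comes to 33.6 kcal/mol above the separated molecules, in free energy (low modes after Grimme, 1 M) at ωB97M-V/def2-TZVP//B3LYP-D3(BJ)/def2-SVP in the gas phase.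

What does the method do, with the structures left alone?

On the geometries optimised at B3LYP-D3(BJ)/def2-SVP, the saddle point's and those of the minima on both sides, the barrier in electronic energy above the separated molecules in the gas phase comes to 13.2 kcal/mol at B3LYP-D3(BJ)/def2-SVP, 16.9 kcal/mol at B3LYP-D3(BJ)/def2-TZVP, 20.1 kcal/mol at M06-2X/def2-TZVP, 14.6 kcal/mol at PBE0-D3(BJ)/def2-TZVP and 19.9 kcal/mol at ωB97M-V/def2-TZVP. Starting with the basis set, from B3LYP-D3(BJ)/def2-SVP to B3LYP-D3(BJ)/def2-TZVP//B3LYP-D3(BJ)/def2-SVP the barrier, counted from the separated molecules, rises by 3.7 kcal/mol; both barriers are in electronic energy in the gas phase. Staying with the same geometries, from B3LYP-D3(BJ)/def2-SVP to M06-2X/def2-TZVP//B3LYP-D3(BJ)/def2-SVP the barrier, counted from the separated molecules, rises by 6.9 kcal/mol; both barriers are in electronic energy in the gas phase. In the last pairing, from B3LYP-D3(BJ)/def2-SVP to PBE0-D3(BJ)/def2-TZVP//B3LYP-D3(BJ)/def2-SVP the barrier, counted from the separated molecules, rises by 1.4 kcal/mol; both barriers are in electronic energy in the gas phase.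

Continuum solvent comes last, in four settings. To begin, going from the gas phase to a conductor-like polarizable continuum model of toluene at B3LYP-D3(BJ)/def2-SVP, in electronic energy, moves the barrier, counted from the separated molecules, by 0.7 kcal/mol: the two values count as about the same. Next, going from the gas phase to the SMD (solvation model based on density) continuum model of toluene at B3LYP-D3(BJ)/def2-SVP, in electronic energy, raises the barrier, counted from the separated molecules, by 2.1 kcal/mol. In the third setting, going from the gas phase to a conductor-like polarizable continuum model of acetonitrile at B3LYP-D3(BJ)/def2-SVP, in electronic energy, raises the barrier, counted from the separated molecules, by 1.2 kcal/mol. And in the fourth, going from the gas phase to the SMD (solvation model based on density) continuum model of acetonitrile at B3LYP-D3(BJ)/def2-SVP, in electronic energy, raises the barrier, counted from the separated molecules, by 2.1 kcal/mol.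

Last, where the step leads. The path has a reaction energy of -48.7 kcal/mol between the minima at the two ends of the path, in electronic energy at ωB97M-V/def2-TZVP//B3LYP-D3(BJ)/def2-SVP in the gas phase. The geometry's own level gives a reaction energy of -46.9 kcal/mol between the minima at the two ends of the path, in electronic energy at B3LYP-D3(BJ)/def2-SVP in the gas phase. The two sides give a reaction energy of -55.5 kcal/mol between the separate, relaxed molecules of the two sides, in electronic energy at ωB97M-V/def2-TZVP//B3LYP-D3(BJ)/def2-SVP in the gas phase. The blind forecast of -40.0 kcal/mol for the reaction energy in electronic energy between the separate, relaxed molecules of the two sides at ωB97M-V/def2-TZVP//B3LYP-D3(BJ)/def2-SVP in the gas phase lies 15.5 kcal/mol over the calculated value.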